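The reaction `C[Si](C)(C)O[CH:5]=[CH2:9].C[C:7](=[O:3])[O:6][OH:1]>>C[Si](C)(C)O[C@H:5]1[CH2:9][O:1]1.C[C:7]([OH:3])=[O:6]` asks for three new bonds, C9-O1, C5-O1 and H1-O3, and for the loss of two, O1-H1 and O1-O6.

As drawn, from left to right, this step is an epoxidation of an alkene by a peracid (the Prilezhaev reaction).

The alkene partner, `[CH2:9]=[CH:5]O[Si](C)(C)C`, is trimethylsilyl vinyl ether, whose double bond joins C5 and C9. C5 carries one hydrogen and the oxygen of the trimethylsilyloxy group, and C9 is a terminal methylene carbon with two hydrogens. The peracid, `C[C:7](=[O:3])[O:6][OH:1]`, is peracetic acid. A methyl group and the carbonyl oxygen O3 stand on C7, and C7 is joined through O6 to the terminal oxygen O1, which bears H1. On the product side, `C[Si](C)(C)O[C@H:5]1[CH2:9][O:1]1` is an epoxide, with a three-membered ring of two carbons and one oxygen. The ring oxygen is O1, C5 is the ring carbon that bears the trimethylsilyloxy group, and C9 is the ring methylene. C9-C5 drops to a single bond. The second product, `C[C:7](=[O:6])[OH:3]`, is acetic acid. C7-O3 drops to a single bond, and O6-C7 rises to a double bond. O6 is the carbonyl oxygen of the acid, and O3 is its hydroxyl oxygen, bearing the former H1.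

The comparison is of electronic energies in the gas phase; the geometries come from B3LYP-D3(BJ)/def2-SVP and stay the same at both levels; reaction energies are differences between the separate, relaxed molecules of the two sides.

At M06-2X/def2-TZVP this step's reaction energy is -55.0 kcal/mol; at ωB97M-V/def2-TZVP it is -51.8 kcal/mol; the shift is +3.2 kcal/mol.

Over 503 counted steps of this class, the shift has a median of +3.1 kcal/mol, eight of ten from +2.5 kcal/mol to +3.8 kcal/mol; this step is among those counted and lies inside that span.

With a further step of this class in hand, add 3.1 kcal/mol to its reaction energy at M06-2X/def2-TZVP to estimate the one at ωB97M-V/def2-TZVP; 0.7 kcal/mol is the margin (how far that span reaches from its median); the margin is on the shift between the two levels alone, not on how accurate either level is.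

For this step the rule yields -55.0 kcal/mol plus 3.1 kcal/mol, that is -51.9 kcal/mol; the value computed at ωB97M-V/def2-TZVP is -51.8 kcal/mol, a gap of 0.1 kcal/mol, inside the margin.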